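Start with me at the reactant end of the path, where every bond stands as drawn. The step is `C[C:5](C)=[O+:9][O-:1].N#CCC[NH2:8]>>C[C:5](C)([O:9][OH:1])[NH:8]CCC#N`. The step drawn here, read from left to right, is an addition of an N-H bond across a carbonyl oxide.

Take the left-hand side one molecule at a time. In `C[C:5](C)=[O+:9][O-:1]`, C5 carries two methyl groups and a double bond to O9. O9 bears the positive formal charge and is joined to O1, which bears the negative one. In `N#CCC[NH2:8]`, N8 carries H8, one further hydrogen and a chain of two methylene groups that ends in the cyano group.

Now compare the right-hand side, `C[C:5](C)([O:9][OH:1])[NH:8]CCC#N`. What has happened to C5? It now holds N8 as well as O9 and its two methyl groups. And where has H8 gone? It sits on O1. You can therefore count the changes for yourself: two bonds form, C5-N8 and O1-H8, and one breaks, N8-H8. C5-O9 drops to a single bond. The cyano group and the methylene chain stay as they are in the drawing. So five named atoms carry the whole story: C5, O9, O1, N8 and H8.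

All of that comes from the drawing alone. For the energies you need the calculation. For what follows, here the level is B3LYP-D3(BJ)/def2-SVP in the gas phase, energies are told in electronic energy and a barrier is measured from the complex of the two partners, save where something else is named. The bond orders are of Wiberg's kind, in the IAO basis.

Keep your eye on C5 and N8, then on H8 with its two neighbours, N8 and O1. Along the way, the point at 25% of the stretch of the path in which the bonds change has an electronic energy at B3LYP-D3(BJ)/def2-SVP in the gas phase of 5.3 kcal/mol above the complex of the two partners, with 2.18 Å for C5-N8 (bond order 0.26), 1.80 Å for O1-H8 (0.12), 1.05 Å for N8-H8 (0.79).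

Where does the transition state lie? The transition state comes at 35% of the stretch of the path in which the bonds change.

Is that transition state early or late? Early or late is judged here by the bond orders: on average the three forming and breaking bonds have come 20% of their way at the transition state (early under 40%, late over 60%), which makes it early; the place on the way, in per cent of the stretch, is a second measure.

How high is that saddle point? The calculation finds a 5.5 kcal/mol barrier in electronic energy above the complex of the two partners at B3LYP-D3(BJ)/def2-SVP in the gas phase. Beside it stands a 6.0 kcal/mol barrier in electronic energy above the complex of the two partners at ωB97M-V/def2-TZVP//B3LYP-D3(BJ)/def2-SVP in the gas phase.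

Now turn to H8, the atom that changes its partner. Do O1-H8 and N8-H8 change together or one after the other? Along the path O1-H8 and N8-H8 change together. The path runs in one stage.

Look once again at C5-N8, and then at O1-H8 and N8-H8. Next on the path, the point at 51% of the stretch of the path in which the bonds change has an electronic energy at B3LYP-D3(BJ)/def2-SVP in the gas phase of 4.4 kcal/mol above the complex of the two partners, with 1.92 Å for C5-N8 (bond order 0.52), 1.58 Å for O1-H8 (0.23), 1.11 Å for N8-H8 (0.68).

At 51% of that stretch the path is not yet at its end: the energy there lies 34.5 kcal/mol above the minimum at the product end of the path. For the whole step, the calculation gives a -30.1 kcal/mol reaction energy in electronic energy between the minima at the two ends of the path at B3LYP-D3(BJ)/def2-SVP in the gas phase.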